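`C[C@@H:4]1[CH:5]=[C:2](c2ccc(Cl)cc2)[CH2:6][S:9]1(=O)=O>>C/[CH:4]=[CH:5]/[C:2](c1ccc(Cl)cc1)=[CH2:6].O=[S:9]=O`

`C[Si](C)(C)O[C:2]1=[CH:5][C@@H:4](C)[S:9](=O)(=O)[CH2:6]1>>C[Si](C)(C)O[C:2](/[CH:5]=[CH:4]/C)=[CH2:6].O=[S:9]=O`

The two reactions shown share their class: either one, taken from left to right as drawn, is a cheletropic loss of sulfur dioxide from a 3-sulfolene to a diene.

The single change between the two structures is the group on C2: the 4-chlorophenyl member carries a phenyl ring bound through one of its carbons, with chlorine para to that attachment, and the trimethylsiloxy member carries an oxygen that links C2 to a silicon bearing three methyl groups. The left-hand side of each reaction holds one molecule, a five-membered ring of one sulfur and four carbons. Its ring atoms run S9, C4, C5, C2, C6 and back to S9; S9 carries two oxygens, C4 carries a methyl group, and C5 and C2 share the double bond of the ring. The right-hand side holds two molecules: an open-chain diene, its chain running C4, C5, C2, C6, and sulfur dioxide, made up of S9 and its two oxygens. In both reactions C4-S9 and C6-S9 break, and S9 has no bond to carbon on the right-hand side. C5-C2 drops to a single bond, while C4-C5 and C2-C6 each rise to a double bond. No new bond joins two atoms that are unbonded on the left-hand side. The changed group stands on C2 on both sides, and C2 belongs to two of the bonds that change, C5-C2 and C2-C6. The group therefore stands on an atom whose bonds change, next to C5 and C6, and two bonds from S9 on the left-hand side.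

Only the level changes; the reaction energies stay electronic and in the gas phase; the structures of reactants and products were optimised once, at B3LYP-D3(BJ)/def2-SVP, and both levels use them; both reaction energies are defined alike: the difference between the separate, relaxed molecules of the two sides, with the left-hand side subtracted; reaction energies are ranked with their signs, the more negative being the lower, and not ranked at 1.0 kcal/mol or less apart.

For the reaction energy at B3LYP/def2-SVP the calculation returns 2.6 kcal/mol for the 4-chlorophenyl member and 0.1 kcal/mol for the trimethylsiloxy member; the trimethylsiloxy member's reaction energy is the lower of the two, by 2.5 kcal/mol.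

The reaction energies at B3LYP-D3(BJ)/def2-SVP are 10.1 kcal/mol (the 4-chlorophenyl member) and 8.6 kcal/mol (the trimethylsiloxy member): a difference of 1.5 kcal/mol, and the trimethylsiloxy member lies lower.

The difference, the trimethylsiloxy member's reaction energy less the 4-chlorophenyl member's, is what a formal exchange would cost or give: the trimethylsiloxy member's reaction forwards together with the 4-chlorophenyl member's backwards.

Putting B3LYP-D3(BJ)/def2-SVP in place of B3LYP/def2-SVP shifts the 4-chlorophenyl member's reaction energy by +7.5 kcal/mol and the trimethylsiloxy member's by +8.5 kcal/mol; the difference reads -2.5 kcal/mol at B3LYP/def2-SVP and -1.5 kcal/mol at B3LYP-D3(BJ)/def2-SVP and so changes by 1.0 kcal/mol.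

For this class the count runs over 438 pairs, which draw on 294 reactions: the median shift of a reaction energy is 7.8 kcal/mol in size, the median change of a difference 0.4 kcal/mol; eight in ten differences change by 1.1 kcal/mol or less; a lower member can be named at B3LYP/def2-SVP in 334 pairs: at B3LYP-D3(BJ)/def2-SVP the same member is lower in 312, the other in none, and the call is too close in 22; this pair was itself counted for the class.

In the case of one more pair from this class, the difference at B3LYP-D3(BJ)/def2-SVP can be put equal to the one at B3LYP/def2-SVP, a rule that is off by 1.1 kcal/mol or less eight times out of ten; the lower member stays the lower in 312 of 334 pairs that can be ranked; one reaction energy alone shifts by 7.8 kcal/mol in the median, at least double the 0.4 kcal/mol of a difference; agreement between the two settings is counted; the accuracy of either level is a separate matter.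

This pair's own difference changes by 1.0 kcal/mol between the two settings, within the rule's 1.1 kcal/mol; the ranking is the same both times: the trimethylsiloxy member lies lower at B3LYP/def2-SVP and at B3LYP-D3(BJ)/def2-SVP.

How often such an estimate holds was counted on some computed cases of the class; for further cases it may hold less often.

The reaction energies are better taken from ωB97M-V/def2-TZVP, which on the same geometries gives +18.1 kcal/mol for the 4-chlorophenyl member and +16.6 kcal/mol for the trimethylsiloxy member.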